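Notes to self, reactant end of the path: the two partners, every bond still as drawn on the left. The whole step: `[CH:5]#[N+:2][CH2-:9].CN(C)C(=O)[C:3]1=[CH:4]CCC1>>CN(C)C(=O)[C@@:3]12CCC[C@@H:4]1[CH:5]=[N:2][CH2:9]2`. The step drawn here, read from left to right, is a 1,3-dipolar cycloaddition of a nitrile ylide to an alkene.

Start with `[CH:5]#[N+:2][CH2-:9]`. It is a chain of three heavy atoms, C5, N2 and C9. N2 stands in the middle and carries the formal plus charge; C9 is a methylene end and carries the formal minus charge. C5 holds one hydrogen and is triple-bonded to N2. The other partner is `CN(C)C(=O)[C:3]1=[CH:4]CCC1`, a five-membered carbon ring with a dimethylamide group on it. Its double bond is C4-C3. The dimethylamide group stands on C3, and C4 holds one hydrogen.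

Now the right side, `CN(C)C(=O)[C@@:3]12CCC[C@@H:4]1[CH:5]=[N:2][CH2:9]2`. Two bonds form: C5-C4 and C9-C3. C3 and C4 stay bonded to each other, so a new ring closes through C3, C4, C5, N2 and C9, fused to the old ring along C4-C3. C4-C3 drops to a single bond. A double bond now joins C5 and N2. C3 has become a quaternary carbon that still carries the dimethylamide group.

Some conventions for what comes next: unless something else is named, barriers are counted from the complex of the two partners and given in electronic energy, in the gas phase, at B3LYP-D3(BJ)/def2-SVP. For the bonds, bond orders are Wiberg bond orders in the IAO basis.

On the path, watch two atom pairs, C5 with C4 and C9 with C3: 24% into the stretch of the path in which the bonds change, the electronic energy at B3LYP-D3(BJ)/def2-SVP in the gas phase stands at 10.1 kcal/mol above the complex of the two partners; C5-C4 is 2.48 Å long (bond order 0.18), C9-C3 is 2.60 Å long (0.13).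

Where does the transition state lie? The transition state is reached at 33% of the stretch of the path in which the bonds change. How high is it? The climb comes out as a 10.8 kcal/mol barrier at B3LYP-D3(BJ)/def2-SVP in the gas phase, in electronic energy, above the complex of the two partners. Next to it stands a 12.1 kcal/mol barrier at ωB97M-V/def2-TZVP//B3LYP-D3(BJ)/def2-SVP in the gas phase, in electronic energy, above the complex of the two partners. How far have the bond changes come there? Judged by how far the bond changes have come at the transition state, 24% on average (under 40% early, over 60% late), the transition state is early; the per cent of the stretch says where it lies on the way, which is another measure. In this step, along the path the bonds change in one stage.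

Then back to C5-C4 and C9-C3: 98% into the stretch of the path in which the bonds change, the electronic energy at B3LYP-D3(BJ)/def2-SVP in the gas phase stands at 48.9 kcal/mol below the complex of the two partners; C5-C4 is 1.61 Å long (bond order 0.96), C9-C3 is 1.77 Å long (0.88).

At 98% of that stretch the path is not yet at its end: the energy there lies 11.2 kcal/mol above the minimum at the product end of the path. The step as a whole has a reaction energy of -60.1 kcal/mol at B3LYP-D3(BJ)/def2-SVP in the gas phase, in electronic energy, between the minima at the two ends of the path. B3LYP-D3(BJ)/def2-SVP puts this step's reaction energy too high: on the same geometries ωB97M-V/def2-TZVP gives -68.3 kcal/mol.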